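All that the forecaster could see was the drawing of the two molecules, the bonds that change, the level of theory and the medium that would be used. What it could not see was any number of the calculation. So what does the drawing offer? The step as drawn reads `COC(=O)[N:4]=[N+:3]=[N-:1].COC(=O)O[CH:6]=[C:5](C)C>>COC(=O)O[C@@H:6]1[N:1]=[N:3][N:4](C(=O)OC)[C:5]1(C)C`.

The step drawn here, read from left to right, is a 1,3-dipolar cycloaddition of an azide to an alkene.

Partner A is `COC(=O)[N:4]=[N+:3]=[N-:1]`, which bears N1, N3 and N4, and partner B is `COC(=O)O[CH:6]=[C:5](C)C`, which bears C5 and C6. N4 bears the ester group, C6 bears the carbonate oxygen, and C5 bears two methyl groups. N4-C5 and N1-C6 must form, and these two bonds close a ring of five atoms: C5, C6, N1, N3 and N4. Three things have to be known about this step: how high its barrier stands, how long the two forming bonds are at the transition state, and where on the path that transition state lies.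

The forecaster reasoned from the substituents. The forecaster argued that the ester group on N4 would pull density out of the azide. The forecaster argued that the carbonate oxygen on C6 would push density into the alkene and toward C5. Mistaking N4 for the electrophilic end, which in an azide is the terminal nitrogen N1, the forecaster argued that nucleophilic C5 should reach for N4, and judged that this supposed electronic preference would outweigh the cost of the two methyl groups on C5. The forecaster expected strong charge transfer from partner B to partner A, and a clearly asynchronous transition state should come of it. The forecaster inferred that N4-C5 would be clearly shorter at the transition state and that N1-C6 would stay long and weakly formed. Charge transfer of this kind should lower the barrier, while the two methyl groups should raise it somewhat. The forecaster judged these two effects against each other to reach its figure for the barrier. The ring closure was expected to be strongly exothermic, so the transition state should come early, with both forming bonds still long.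

Now the calculation, one question at a time. Energies are given in electronic energy at ωB97M-V/def2-TZVP//B3LYP-D3(BJ)/def2-SVP in the gas phase and a barrier is counted from the separated molecules, unless something else is named. Does anything stand between the two sides of the step? The path runs in one stage. What energy separates the two ends? The ring closure comes with a reaction energy that comes to -32.0 kcal/mol in electronic energy between the separate, relaxed molecules of the two sides at ωB97M-V/def2-TZVP//B3LYP-D3(BJ)/def2-SVP in the gas phase. And how high is the pass between them? The computed path has a barrier that comes to 22.1 kcal/mol in electronic energy above the separated molecules at ωB97M-V/def2-TZVP//B3LYP-D3(BJ)/def2-SVP in the gas phase. The blind forecast of 17.0 kcal/mol for the barrier in electronic energy above the separated molecules at ωB97M-V/def2-TZVP//B3LYP-D3(BJ)/def2-SVP in the gas phase lies 5.1 kcal/mol under the calculated value.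

What do the forming bonds look like at the top of that pass? The optimised structure has N4-C5 at 2.21 Å at the transition state. The forecast of 2.05 Å for N4-C5 is 0.16 Å shorter than the calculated value. The other forming bond comes with N1-C6 at 2.14 Å. The forecast of 2.35 Å for N1-C6 is 0.21 Å longer than the calculated value. Set side by side, N1-C6 at the transition state, 2.14 Å, is shorter than N4-C5, 2.21 Å. Where do these two bonds end up? The ring has N4-C5 at 1.48 Å at the product end of the path and N1-C6 at 1.48 Å.

A length alone leaves open how far the bonding has come, so a second measure is needed. By bond order is meant the Wiberg bond order in the IAO basis, by charge the IAO charge, at B3LYP-D3(BJ)/def2-SVP. Taking the forming bonds in that measure, the bond order of N4-C5 at the transition state, 0.26, is smaller than that of N1-C6, 0.36. Alongside them stand an N4-N3 bond order of 1.34 at the transition state, a C5-C6 bond order of 1.45 and an N3-N1 bond order of 2.12. What share of the change is that for the forming bonds? N4-C5 stands at 28% of its change in bond order, and N1-C6 stands at 37% of its change in bond order. Over the pair, the two forming bonds have made 32% of their change in bond order on average. The blind forecast that the transition state would be early holds: the transition state is early.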